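`c1ccc([C:1]#[N+:9][CH2-:4])cc1.c1cc([C:8]#[CH:5])co1`

Question: how does the barrier of this cycloaddition respond when the group on C1 changes from hydrogen to phenyl?

The reaction as drawn for the phenyl member is `c1ccc([C:1]#[N+:9][CH2-:4])cc1.c1cc([C:8]#[CH:5])co1>>c1ccc([C:1]2=[N:9][CH2:4][CH:5]=[C:8]2c2ccoc2)cc1`. The ylide `[CH2-:4][N+:9]#[C:1]c1ccccc1` carries its phenyl ring on C1, and the ylide of the hydrogen member, `[CH:1]#[N+:9][CH2-:4]`, has a hydrogen on that same atom. In both ylides C1 is bonded to N9, and N9 is bonded to the methylene carbon C4. The partner in both members is `[CH:5]#[C:8]c1ccoc1`, with the furan ring on C8 and a hydrogen on the terminal carbon C5. Two bonds form, C1-C8 and C4-C5. The varied group sits directly on an atom that gains a bond, and that bond goes to the carbon bearing the furan ring. The product `C1=C(c2ccoc2)C(c2ccccc2)=NC1` has a new five-membered ring with one nitrogen atom.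

From the structures one would expect the phenyl ring to spread the charge of the ylide over itself. That conjugation should be lost as C1 rehybridizes toward its product form. The forecaster reasoned that the phenyl member would pay this penalty and that the hydrogen member would not. The forecaster pictured the phenyl ring and the furan ring forced toward one another across the forming C1-C8 bond. The phenyl ring would have to rotate partly out of conjugation to make room. The forecaster concluded that the hydrogen member would have the lower barrier and that the phenyl member would lie above it by a definite gap.

Energies are given in electronic energy at ωB97M-V/def2-TZVP//B3LYP-D3(BJ)/def2-SVP in the gas phase, unless something else is named, and a barrier is counted from the separated molecules. The blind forecast that the hydrogen member would have the lower barrier does not hold: the barrier in electronic energy above the separated molecules at ωB97M-V/def2-TZVP//B3LYP-D3(BJ)/def2-SVP in the gas phase for the hydrogen member, 9.6 kcal/mol, is higher than that for the phenyl member, 7.6 kcal/mol. Now the size of the gap. The blind forecast of 3.0 kcal/mol for the gap by which the hydrogen member would lie below the other, both barriers taken in electronic energy above the separated molecules at ωB97M-V/def2-TZVP//B3LYP-D3(BJ)/def2-SVP in the gas phase, came out 5.0 kcal/mol too large. Put as a plain statement for the pair, the barrier in electronic energy above the separated molecules at ωB97M-V/def2-TZVP//B3LYP-D3(BJ)/def2-SVP in the gas phase of the phenyl member lies 2.0 kcal/mol below that of the hydrogen member.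

The transition states come next. The bond to ask about is C1-C8, which closes at the atom bearing the varied group, and then C4-C5. By bond order is meant the Wiberg bond order in the IAO basis, at B3LYP-D3(BJ)/def2-SVP. The two members are about the same in the mean share of their change in bond order that the two forming bonds have made, the share of its change in bond order that C1-C8 has made and the share of its change in bond order that C4-C5 has made, all at the transition state. Along the path, the transition state is early in both members. On how evenly the two new bonds develop, the synchronicity at the transition state of the phenyl member, 0.85, is smaller than that at the transition state of the hydrogen member, 0.91.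

The step ends in the ring product, and the reaction energy in electronic energy between the separate, relaxed molecules of the two sides at ωB97M-V/def2-TZVP//B3LYP-D3(BJ)/def2-SVP in the gas phase for the hydrogen member, -95.4 kcal/mol, and that for the phenyl member, -95.1 kcal/mol, are about the same. Finally, the barrier in electronic energy above the separated molecules at B3LYP-D3(BJ)/def2-SVP in the gas phase for the hydrogen member, 7.4 kcal/mol, is higher than that for the phenyl member, 4.6 kcal/mol.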